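`CC(=O)c1cccc(-[n:4]2[n:2][c:9](C)[o:5][c:8]2=O)c1`

The bonds that have to break are C9-O5 and N4-C8, and both belong to the ring on the left of `CC(=O)c1cccc(-[n:4]2[n:2][c:9](C)[o:5][c:8]2=O)c1>>CC(=O)c1cccc([N-:4][N+:2]#[C:9]C)c1.O=[C:8]=[O:5]`.

The step drawn here, read from left to right, is a loss of carbon dioxide from a 1,3,4-oxadiazol-2(3H)-one to a nitrile imine.

Does any new bond have to be made? Each pair of atoms bonded on the right of the arrow is also bonded on the left, so the products join no new pair of atoms.

What is the starting molecule? The reactant `CC(=O)c1cccc(-[n:4]2[n:2][c:9](C)[o:5][c:8]2=O)c1` holds a five-membered ring of N4, N2, C9, O5 and C8, closed by the bond from C8 back to N4.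

What sits on that ring? N4 bears a benzene ring, and this benzene ring carries an acetyl group in the meta position to N4. C9 bears a methyl group and is drawn with a double bond to N2. C8 bears a carbonyl oxygen outside the ring. O5 links C8 and C9, and N2 links C9 and N4 and bears no substituent.

What becomes of C8 and O5? With C9-O5 and N4-C8 broken, C8 keeps two neighbours, O5 and the carbonyl oxygen. C8-O5 rises to a double bond, and these three atoms leave as `O=C=O`.

What remains of the ring? An open chain of C9, N2 and N4 remains, `C[C:9]#[N+:2][N-:4]c1cccc(C(C)=O)c1`. New in it is the triple bond C9-N2, and N2 now bears a positive formal charge and N4 a negative one. The methyl group stays on C9, the benzene ring stays on N4, and the acetyl group stands where it stood.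

B3LYP-D3(BJ)/def2-SVP, gas phase, for energies, geometries and harmonic frequencies alike; in this class one molecule passes through the saddle point, and both barriers count from the reactant at its lowest located minimum. Added here is the change in zero-point energy, the energy that a molecule's vibrations keep even at absolute zero. A correction of -3.6 kcal/mol leads from 53.6 kcal/mol in electronic energy to 50.0 kcal/mol with zero-point energy. 83 reactions counted for the class: a median correction of -3.3 kcal/mol, four in five between -3.6 kcal/mol and -3.0 kcal/mol. Taking 3.3 kcal/mol off the electronic barrier of each of these reactions gave the one with zero-point energy to within 0.3 kcal/mol in at least four cases in five: the margin to keep. For this reaction the median correction gives 50.3 kcal/mol, the computed barrier 50.0 kcal/mol: a gap of 0.3 kcal/mol, inside the margin.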